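Question: for the insertion of carbon monoxide into the bond between the acyl carbon and the nitrogen of acetyl isocyanate, follow the path from reactants to product and say where the transition state lies, in what sequence the bonds change and how high the barrier is.

Answer. At the reactant end stand two separate molecules, `[C-:9]#[O+:2]` and `C[C:7](=O)[N:1]=C=O`. In carbon monoxide, C9 is bonded to O2 alone and carries the formal negative charge, while O2 carries the positive one. In the isocyanate, the acyl carbon C7 holds a methyl group, a carbonyl oxygen and N1, and N1 continues into the isocyanate group. The product is `C[C:7](=O)[C:9](=[O:2])[N:1]=C=O`. There C9 stands between C7 and N1 and keeps O2 as a carbonyl oxygen. Reading one drawing against the other, C9-C7 forms, C9-N1 forms, and C7-N1 breaks. The whole reaction is `[C-:9]#[O+:2].C[C:7](=O)[N:1]=C=O>>C[C:7](=O)[C:9](=[O:2])[N:1]=C=O`. The atoms C9, C7 and N1 make up a three-membered ring at the transition state, and O2 lies outside it.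

Three questions are open. Where on the path does the transition state lie? Does C9 bind to both of its new neighbours at once, or to one and then the other? How high is the barrier?

Two conventions come before any number. On energies, unless something else is named, an energy here is an electronic energy at B3LYP-D3(BJ)/def2-SVP in the gas phase, and a barrier is counted from the complex of the two partners. On bonding, by bond order is meant the Wiberg bond order in the IAO basis, by charge the IAO charge.

Near the start of the bond changes, the things to look at are the two distances from C9 to the acyl carbon and to the nitrogen, and the bond that C9 is to enter. In the calculation, 3% into the stretch of the path in which the bonds change, the electronic energy at B3LYP-D3(BJ)/def2-SVP in the gas phase stands at 11.9 kcal/mol above the complex of the two partners; C9-C7 is 2.30 Å long (bond order 0.08), C9-N1 is 2.50 Å long (0.04), C7-N1 is 1.46 Å long (0.94).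

Next, look at the top of the profile and read the same three bonds again. As for its place, the transition state comes at 47% of the stretch of the path in which the bonds change. At that place, 47% into the stretch of the path in which the bonds change, the electronic energy at B3LYP-D3(BJ)/def2-SVP in the gas phase stands at 47.9 kcal/mol above the complex of the two partners; C9-C7 is 1.66 Å long (bond order 0.70), C9-N1 is 2.04 Å long (0.29), C7-N1 is 1.86 Å long (0.39).

Which of the two bonds to C9 is the one that moves on ahead of the other? As for the sequence, along the path C9-C7 changes before C9-N1. How does the breaking bond stand relative to the bond from C9 to nitrogen? The computed bond orders show that along the path C7-N1 changes before C9-N1.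

There remains the height of the barrier. The path's own top corresponds to a 47.9 kcal/mol barrier in electronic energy above the complex of the two partners at B3LYP-D3(BJ)/def2-SVP in the gas phase. A single-point energy on the same geometries yields a 52.5 kcal/mol barrier in electronic energy above the complex of the two partners at ωB97M-V/def2-TZVP//B3LYP-D3(BJ)/def2-SVP in the gas phase.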